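Which groups sit on the reacting atoms of `CC/[CH:7]=[N+:9](/C)[O-:4].C/[CH:5]=[CH:2]\CC#N>>CC[C@H:7]1[N:9](C)[O:4][C@H:5](C)[C@@H:2]1CC#N`? C7 carries an ethyl group and a hydrogen, N9 carries a methyl group, and O4 bears the formal negative charge. On the other partner, C5 bears a methyl group and C2 a cyanomethyl group.

The step drawn here, read from left to right, is a 1,3-dipolar cycloaddition of a nitrone to an alkene.

What has to change? Two bonds form, C7-C2 and O4-C5, and a ring of five atoms closes in the product. C7-N9 and C2-C5 each drop to a single bond.

What might the structures alone suggest? From these structures the forecaster reasoned that the alkene was essentially unactivated. It reasoned that the cyano group stood one carbon away from the reacting atoms and could not conjugate with the double bond. It thought that the groups on C5, C2 and C7 would resist the approach of the two molecules. The forecaster expected a barrier somewhat above that of an activated case. The forecaster also expected a strongly downhill step because two sigma bonds would replace two pi bonds. It thought the groups on the new ring and the lost stabilisation of the dipole would trim some of that gain.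

How high is the saddle point? Unless the sentence names something else, read every energy as electronic energy at ωB97M-V/def2-TZVP on geometries from B3LYP-D3(BJ)/def2-SVP in the gas phase and every barrier as measured from the separated molecules. This step's numbers are for its endo transition state. The calculation finds a barrier that comes to 14.0 kcal/mol in electronic energy above the separated molecules at ωB97M-V/def2-TZVP//B3LYP-D3(BJ)/def2-SVP in the gas phase. The blind forecast of 19.0 kcal/mol for the barrier in electronic energy above the separated molecules at ωB97M-V/def2-TZVP//B3LYP-D3(BJ)/def2-SVP in the gas phase lies 5.0 kcal/mol over the calculated value.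

What happens to that barrier with the kind of energy? Zero-point energy enters first, with a barrier that comes to 15.4 kcal/mol in electronic energy with zero-point energy above the separated molecules at ωB97M-V/def2-TZVP//B3LYP-D3(BJ)/def2-SVP in the gas phase. Enthalpy comes next, with a barrier that comes to 14.7 kcal/mol in enthalpy above the separated molecules at ωB97M-V/def2-TZVP//B3LYP-D3(BJ)/def2-SVP in the gas phase. Free energy then gives a barrier that comes to 28.9 kcal/mol in free energy (harmonic, 1 atm) above the separated molecules at ωB97M-V/def2-TZVP//B3LYP-D3(BJ)/def2-SVP in the gas phase. The low-mode treatment gives a barrier that comes to 29.3 kcal/mol in free energy (low modes after Grimme, 1 atm) above the separated molecules at ωB97M-V/def2-TZVP//B3LYP-D3(BJ)/def2-SVP in the gas phase.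

The standard state of a free energy is the fixed concentration or pressure to which each species is referred, and for dissolved species that is a concentration. At a concentration standard state the harmonic free energy shows a barrier that comes to 27.0 kcal/mol in free energy (harmonic, 1 M) above the separated molecules at ωB97M-V/def2-TZVP//B3LYP-D3(BJ)/def2-SVP in the gas phase. With the low-mode treatment the same state shows a barrier that comes to 27.4 kcal/mol in free energy (low modes after Grimme, 1 M) above the separated molecules at ωB97M-V/def2-TZVP//B3LYP-D3(BJ)/def2-SVP in the gas phase.

What do other levels give on the same geometries? The barrier in electronic energy above the separated molecules in the gas phase, always with the saddle point and the minima on both sides as optimised at B3LYP-D3(BJ)/def2-SVP, comes to 8.7 kcal/mol at B3LYP-D3(BJ)/def2-SVP, 18.6 kcal/mol at B3LYP/6-31G(d), 12.9 kcal/mol at M06-2X/6-311+G(d,p), 10.7 kcal/mol at ωB97X-D/def2-SVP and 14.0 kcal/mol at ωB97M-V/def2-TZVP. Against the level of the geometry itself, from B3LYP-D3(BJ)/def2-SVP to B3LYP/6-31G(d)//B3LYP-D3(BJ)/def2-SVP the barrier, counted from the separated molecules, rises by 9.9 kcal/mol; both barriers are in electronic energy in the gas phase. From B3LYP-D3(BJ)/def2-SVP to M06-2X/6-311+G(d,p)//B3LYP-D3(BJ)/def2-SVP the barrier, counted from the separated molecules, rises by 4.2 kcal/mol; both barriers are in electronic energy in the gas phase. From B3LYP-D3(BJ)/def2-SVP to ωB97X-D/def2-SVP//B3LYP-D3(BJ)/def2-SVP the barrier, counted from the separated molecules, rises by 2.0 kcal/mol; both barriers are in electronic energy in the gas phase.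

Where does the step lead? The step shows a -34.3 kcal/mol reaction energy in electronic energy between the separate, relaxed molecules of the two sides at ωB97M-V/def2-TZVP//B3LYP-D3(BJ)/def2-SVP in the gas phase. The blind forecast of -33.0 kcal/mol for the reaction energy in electronic energy between the separate, relaxed molecules of the two sides at ωB97M-V/def2-TZVP//B3LYP-D3(BJ)/def2-SVP in the gas phase lies 1.3 kcal/mol over the calculated value and counts as a hit. The path shows a -23.0 kcal/mol reaction energy in electronic energy between the minima at the two ends of the path at ωB97M-V/def2-TZVP//B3LYP-D3(BJ)/def2-SVP in the gas phase. It also carries a -17.1 kcal/mol reaction energy in electronic energy between the minima at the two ends of the path at B3LYP-D3(BJ)/def2-SVP in the gas phase.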